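On seeing `C=[C:1](C)[CH3:9]` and `C[NH:8][NH:5]O`, the forecaster thought of a swap of one sigma bond for another. As drawn, C9-C1 breaks and N5-H5 breaks, while N8-C1 forms and H5-C9 forms. The methyl carbon C9 departs with H5 as methane, `C`, and N8 takes its place on C1. The other product, `C=[C:1](C)[N@H+:8](C)[N-:5]O`, is drawn with a positive formal charge on N8 and a negative one on N5.

How high should the barrier be? The forecaster reasoned that cutting an unactivated carbon-carbon bond in a single act should be very costly. It reasoned that the methyl carbon would be a poor leaving group and that the hydrogen would have to travel between two atoms that start apart. The forecaster judged that the substituents on C1 and the hydroxyl group on N5 would give only weak help.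

What should the saddle point look like? The forecaster expected the separated charges of the product, with no solvent around them, to place the products above the reactants. The forecaster concluded that the transition state would take after the products and would therefore come late. It expected the new bond from carbon to hydrogen in methane to be close to complete, and it expected the new bond from nitrogen to carbon to be fairly short already.

Now the calculation, and the names come before anything else: partner A is `C[NH:8][NH:5]O`, which bears N5, H5 and N8, and partner B is `C=[C:1](C)[CH3:9]`, which bears C1 and C9.

Where do the forming bonds stand at the saddle point? The optimised structure has N8-C1 at 1.54 Å at the transition state, against N8-C1 at 1.47 Å at the product end of the path. On this distance, the blind forecast of 1.85 Å for N8-C1 at the transition state was 0.31 Å too long.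

The hydrogen is the next question. In the same structure one finds H5-C9 at 1.72 Å, and the finished methane has H5-C9 at 1.10 Å at the product end of the path. The blind forecast of 1.40 Å for H5-C9 at the transition state was 0.32 Å too short.

What of the bonds that are given up? The carbon-carbon bond starts with C9-C1 at 1.51 Å at the reactant end of the path and reaches C9-C1 at 2.28 Å at the transition state. The bond from nitrogen to hydrogen goes from N5-H5 at 1.02 Å at the reactant end of the path to N5-H5 at 1.09 Å at the transition state.

How far has each bond come in terms of bond order? A convention is needed here: the charges are IAO charges and the bond orders are of Wiberg's kind, in the IAO basis, at B3LYP-D3(BJ)/def2-SVP. For the bond to nitrogen, N8-C1 has covered 90% of the way to its product bond order at the transition state, and for the departing methyl group, C9-C1 has covered 67% of the way to its product bond order. For the hydrogen transfer, N5-H5 has covered 24% of the way to its product bond order, and H5-C9 has covered 21% of the way to its product bond order. Over the whole set, on average the four forming and breaking bonds stand at 50% of their change in bond order. As to where the saddle point lies on the path, the blind forecast that the transition state would be late does not hold: the transition state is central.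

How does the sequence run? The path has a single stage, and along the path N8-C1 changes before C9-C1. Further on, along the path N5-H5 lags behind C9-C1, while along the path N5-H5 and H5-C9 change together.

What remains is the energy. For that, barriers are counted from the complex of the two partners; unless something else is named they are given in electronic energy, in the gas phase, at M06-2X/def2-TZVP//B3LYP-D3(BJ)/def2-SVP. The two ends of the path are separated by a 40.6 kcal/mol reaction energy in electronic energy between the minima at the two ends of the path at M06-2X/def2-TZVP//B3LYP-D3(BJ)/def2-SVP in the gas phase. The climb to the saddle point comes out as a barrier of 86.9 kcal/mol in electronic energy above the complex of the two partners at M06-2X/def2-TZVP//B3LYP-D3(BJ)/def2-SVP in the gas phase. Against this height, the blind forecast of 72.0 kcal/mol for the barrier in electronic energy above the complex of the two partners at M06-2X/def2-TZVP//B3LYP-D3(BJ)/def2-SVP in the gas phase was 14.9 kcal/mol too low.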